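The forecaster could see the two drawn structures, the list of bonds that change, and the level and medium of the question; it could see no energy, no length and no bond order. In the drawing, partner A is `[CH:9]1=[CH:7]C2([CH:4]=[CH:5]1)CC2`, which bears C4, C5, C7 and C9, and partner B is `C/[CH:3]=[CH:2]/[N+](=O)[O-]`, which bears C2 and C3. In partner A the four labelled carbons run C7, C9, C5, C4 around a five-membered ring, and the fifth ring atom is shared with a cyclopropane. In partner B, C2 bears the nitro group and C3 bears the methyl group. Two new bonds close a ring of six reacting atoms: C7-C3 forms and C4-C2 forms. C7-C9, C5-C4 and C3-C2 each drop to a single bond, and C9-C5 rises to a double bond. The transition state treated is the exo one.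

The forecaster reasoned that the nitro group would pull electron density out of the alkene, so that the ring diene would act as the donor. It reasoned that the electron deficiency should be concentrated at the carbon remote from the nitro group. The forecaster therefore expected one forming bond, the one to the methyl-bearing carbon, to be tight at the transition state, and expected the bond to the nitro-bearing carbon to be considerably longer. The methyl group was expected to stretch the tight contact slightly and to add something to the barrier. The forecaster thought that the cyclopropane would perturb the diene only slightly, so that the barrier should stay that of an activated alkene meeting a diene locked in its reactive shape. The forecaster expected a strongly exothermic reaction, and it reasoned that the transition state should therefore come early.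

For the geometry, the calculation gives lengths of 2.08 Å for C7-C3 and 2.33 Å for C4-C2 at the transition state, against C7-C3 measuring 1.57 Å at the product end of the path and C4-C2 measuring 1.55 Å. For the electronic side, the charges are IAO charges and the bond orders are of Wiberg's kind, in the IAO basis, at B3LYP-D3(BJ)/def2-SVP. On that footing the bond order of C7-C3 at the transition state, 0.46, is larger than that of C4-C2, 0.31, and the two forming bonds have made 40% of their change in bond order on average at the transition state. As for the flow of charge between the molecules, partner B has taken up 0.19 e of charge at the transition state. The frontier orbitals can be set beside this: the gap from the HOMO of partner B to the LUMO of partner A at B3LYP-D3(BJ)/def2-SVP, 7.3 eV, is larger than the gap from the HOMO of partner A to the LUMO of partner B at B3LYP-D3(BJ)/def2-SVP, 3.4 eV.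

For the energies, what follows is electronic energy at ωB97M-V/def2-TZVP on geometries from B3LYP-D3(BJ)/def2-SVP in the gas phase wherever nothing else is named, with each barrier counted from the separated molecules. The calculation gives a 16.8 kcal/mol barrier in electronic energy above the separated molecules at ωB97M-V/def2-TZVP//B3LYP-D3(BJ)/def2-SVP in the gas phase. For the whole step it gives a reaction energy of -28.9 kcal/mol in electronic energy between the separate, relaxed molecules of the two sides at ωB97M-V/def2-TZVP//B3LYP-D3(BJ)/def2-SVP in the gas phase.

The guesses can now be taken one by one. On the bond at the methyl-bearing carbon, the blind forecast of 2.15 Å for C7-C3 at the transition state came out 0.07 Å too long, which counts as a hit. On the bond at the nitro-bearing carbon, the forecast of 2.55 Å for C4-C2 came out 0.22 Å too long. On the height of the saddle point, the blind forecast of 15.0 kcal/mol for the barrier in electronic energy above the separated molecules at ωB97M-V/def2-TZVP//B3LYP-D3(BJ)/def2-SVP in the gas phase came out 1.8 kcal/mol too low, which counts as a hit. On its place along the path, the blind forecast that the transition state would be early holds: the transition state is early.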